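In `COC(=O)c1ccc([C:5]#[N+:7][N-:8][C:3](C)=[O:1])cc1>>COC(=O)c1ccc(-[c:5]2[n:7][n:8][c:3](C)[o:1]2)cc1` one bond has to be made, C5-O1, and none has to be broken outright; three other bonds change their order. As drawn, from left to right, this step is a ring closure of an N-acyl nitrile imine to a 1,3,4-oxadiazole. The reactant is a single molecule, so the whole change happens inside it. Its reacting part is an open chain running C5, N7, N8, C3, O1. C5 carries a benzene ring and is drawn with a triple bond to N7. N7 bears the formal positive charge and N8 the formal negative charge. N8 is joined by a single bond to C3, the carbonyl carbon of an acetyl group, and C3 carries a methyl group and a double bond to O1. The benzene ring has two substituents para to each other: this chain, through C5, and a methyl ester group. The ester group and the methyl group on C3 stand in the same places on both sides of the arrow. The two ends of the chain, C5 and O1, are the atoms that must meet. With the new ring written in alternating single and double bonds, N8-C3 rises to a double bond, C5-N7 drops to a double bond, and C3-O1 drops to a single bond. The product holds a new ring of five atoms, an oxadiazole, with the benzene ring on C5, the methyl group on C3, and no formal charges. Geometries from B3LYP-D3(BJ)/def2-SVP; on them electronic energies in the gas phase, barriers from the reactant at its lowest located minimum. -0.2 kcal/mol: by so much this step's barrier moves from B3LYP-D3(BJ)/def2-SVP, 6.0 kcal/mol, to B3LYP-D3(BJ)/def2-TZVP, 5.8 kcal/mol. The class's own record, 97 steps computed alike: a median move of -0.2 kcal/mol, eight of ten from -0.9 kcal/mol to -0.1 kcal/mol: this step lies inside that span. The class's median move, -0.2 kcal/mol, is small: what counts on a next step of this class computed alike is the allowance: the barrier at B3LYP-D3(BJ)/def2-SVP with the median added came within 0.7 kcal/mol of the barrier at B3LYP-D3(BJ)/def2-TZVP in eight of ten or more of these steps. For this step too the sum came within the allowance: 5.8 kcal/mol, 0.0 kcal/mol from its barrier at B3LYP-D3(BJ)/def2-TZVP; without the median added the miss is 0.2 kcal/mol; this step is one of the 97 steps counted.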